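The reaction as drawn is `CS(=O)(=O)[N:4]=[N+:5]=[N-:8].CO/[CH:1]=[CH:7]/C#N>>CO[C@@H:1]1[N:8]=[N:5][N:4](S(C)(=O)=O)[C@H:7]1C#N`. On the left, N4 carries the methanesulfonyl group and is bonded to N5, which in turn is bonded to the terminal nitrogen N8. On the alkene, C1 bears the methoxy group and C7 bears the cyano group, each carbon also holding one hydrogen. The step drawn here, read from left to right, is a 1,3-dipolar cycloaddition of an azide to an alkene. Partner A is `CS(=O)(=O)[N:4]=[N+:5]=[N-:8]`, which bears N4, N5 and N8, and partner B is `CO/[CH:1]=[CH:7]/C#N`, which bears C1 and C7. In the drawn product, N4-C7 and N8-C1 are the two new bonds, so a ring of five atoms closes, with the sulfonyl-bearing nitrogen joined to the cyano-bearing carbon and the methoxy-bearing carbon joined to N8. C7-C1 drops to a single bond, and so does N4-N5.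

Several questions stay open from the drawing alone. Do the two new bonds grow in one stage or one after the other? Which of them has come further at the saddle point? Which partner supplies electrons to the other, and what does each pay to reach the shape the new bonds need?

The saddle point shows 2.06 Å for N4-C7 and 2.07 Å for N8-C1 at the transition state. Beside them stand an N4-C7 distance of 1.46 Å at the product end of the path and an N8-C1 distance of 1.49 Å. As for the measures used next, bond orders are Wiberg bond orders in the IAO basis and charges are IAO charges, at B3LYP-D3(BJ)/def2-SVP. The two new bonds stand at a bond order of 0.36 for N4-C7 at the transition state and a bond order of 0.41 for N8-C1. Among the bonds present in the reactants, the saddle point carries a bond order of 1.38 for N4-N5, a bond order of 1.33 for C7-C1 and a bond order of 2.04 for N5-N8. At the transition state, N8-C1 and N4-C7 are about equally far along, and on average the two forming bonds stand at 40% of their change in bond order at the transition state. Tracing the whole path, along the path N8-C1 and N4-C7 change together, and the path runs in one stage. The transition state is central.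

Which way does charge move between the partners? Partner B has given up 0.13 e of charge at the transition state, and partner A has taken up 0.13 e of charge at the transition state. Of the two frontier pairings, the gap from the HOMO of partner A to the LUMO of partner B at B3LYP-D3(BJ)/def2-SVP, 7.2 eV, is larger than the gap from the HOMO of partner B to the LUMO of partner A at B3LYP-D3(BJ)/def2-SVP, 4.7 eV.

How high is the climb to this point? Unless something else is named, barriers are counted from the separated molecules and given in electronic energy, in the gas phase, at ωB97M-V/def2-TZVP//B3LYP-D3(BJ)/def2-SVP. The calculation gives a barrier that comes to 26.7 kcal/mol in electronic energy above the separated molecules at ωB97M-V/def2-TZVP//B3LYP-D3(BJ)/def2-SVP in the gas phase. What does it take to bend each partner into shape? The electronic distortion energy of partner B at B3LYP-D3(BJ)/def2-SVP in the gas phase, 12.2 kcal/mol, is smaller than that of partner A, 31.6 kcal/mol. Set against those costs stands an electronic interaction energy of -24.2 kcal/mol between the two distorted partners at the transition state at B3LYP-D3(BJ)/def2-SVP in the gas phase. And where does the step end? It ends at a reaction energy of -18.7 kcal/mol in electronic energy between the separate, relaxed molecules of the two sides at ωB97M-V/def2-TZVP//B3LYP-D3(BJ)/def2-SVP in the gas phase.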